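How high is the barrier of the step `C[C:1]1=[CH:2][C@@H:10]2[O:6][C:9](=O)[C@H:5]1[C:7](C(F)(F)F)=[CH:3]2>>C[c:1]1[cH:2][cH:10][cH:3][c:7](C(F)(F)F)[cH:5]1.O=[C:9]=[O:6]`, and how does that number vary with level of theory and medium?

The methyl group sits on C1 and the trifluoromethyl group on C7, and both of these atoms are bonded to C5. C5 is a bridgehead and carries C9, the carbonyl carbon. C9 is also bonded to O6, and O6 is bonded to C10, the second bridgehead, which is linked through C2 to C1 and through C3 to C7. The bridge between C5 and C10 is thus C9 with O6. The step drawn here, read from left to right, is a retro-Diels-Alder loss of carbon dioxide from the bicyclic adduct of a 2-pyrone and an alkyne. The two bonds that break are C5-C9 and C10-O6, the two links of that bridge to the carbon ring. C9 leaves with both its oxygens as carbon dioxide, `O=C=O`. The carbon ring stays and becomes the benzene ring of `Cc1cccc(C(F)(F)F)c1`, which carries the methyl and trifluoromethyl groups.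

From the structures alone, one would expect a strongly exothermic step. The forecaster reasoned that a benzene ring and a very stable linear molecule would form, and that one molecule would become two. For the barrier, the forecaster reasoned that the loss of two sigma bonds would be the cost. It reasoned that the emerging aromatic ring would partly compensate for that loss.

The next question is how high the saddle point lies. Barriers are counted from the minimum at the reactant end of the path; unless something else is named they are given in electronic energy, in the gas phase, at ωB97M-V/def2-TZVP//B3LYP-D3(BJ)/def2-SVP. For this saddle point, the calculation gives a barrier of 19.9 kcal/mol in electronic energy above the minimum at the reactant end of the path at ωB97M-V/def2-TZVP//B3LYP-D3(BJ)/def2-SVP in the gas phase. On the height of that climb, the blind forecast of 25.0 kcal/mol for the barrier in electronic energy above the minimum at the reactant end of the path at ωB97M-V/def2-TZVP//B3LYP-D3(BJ)/def2-SVP in the gas phase came out 5.1 kcal/mol too high.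

The same saddle point can be assessed at other levels. Keeping the structures of the saddle point and of the minima on both sides as B3LYP-D3(BJ)/def2-SVP gave them, the barrier in electronic energy above the minimum at the reactant end of the path in the gas phase is 14.9 kcal/mol at B3LYP-D3(BJ)/def2-SVP, 14.1 kcal/mol at B3LYP-D3(BJ)/6-31G(d), 21.2 kcal/mol at M06-2X/6-31G(d), 18.7 kcal/mol at PBE0-D3(BJ)/def2-SVP and 19.9 kcal/mol at ωB97M-V/def2-TZVP. Each of these numbers can be set beside the value from the level that supplied the geometries. For the first pair, going from B3LYP-D3(BJ)/def2-SVP to B3LYP-D3(BJ)/6-31G(d)//B3LYP-D3(BJ)/def2-SVP, in electronic energy in the gas phase, moves the barrier, counted from the minimum at the reactant end of the path, by 0.8 kcal/mol, which counts as about the same. For the second pair, going from B3LYP-D3(BJ)/def2-SVP to M06-2X/6-31G(d)//B3LYP-D3(BJ)/def2-SVP, in electronic energy in the gas phase, raises the barrier, counted from the minimum at the reactant end of the path, by 6.3 kcal/mol. For the third pair, going from B3LYP-D3(BJ)/def2-SVP to PBE0-D3(BJ)/def2-SVP//B3LYP-D3(BJ)/def2-SVP, in electronic energy in the gas phase, raises the barrier, counted from the minimum at the reactant end of the path, by 3.8 kcal/mol.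

Going from the gas phase to a conductor-like polarizable continuum model of acetonitrile at B3LYP-D3(BJ)/def2-SVP, in electronic energy, lowers the barrier, counted from the minimum at the reactant end of the path, by 1.2 kcal/mol, and going from the gas phase to the SMD (solvation model based on density) continuum model of acetonitrile at B3LYP-D3(BJ)/def2-SVP, in electronic energy, lowers the barrier, counted from the minimum at the reactant end of the path, by 1.1 kcal/mol. Next, going from the gas phase to a conductor-like polarizable continuum model of toluene at B3LYP-D3(BJ)/def2-SVP, in electronic energy, moves the barrier, counted from the minimum at the reactant end of the path, by 0.6 kcal/mol, which counts as about the same, and going from the gas phase to the SMD (solvation model based on density) continuum model of toluene at B3LYP-D3(BJ)/def2-SVP, in electronic energy, moves the barrier, counted from the minimum at the reactant end of the path, by 0.6 kcal/mol, which counts as about the same.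

The last question is where the step leads. The step ends with a reaction energy in electronic energy between the minima at the two ends of the path at ωB97M-V/def2-TZVP//B3LYP-D3(BJ)/def2-SVP in the gas phase that comes to -46.4 kcal/mol. The geometry's level shows a reaction energy in electronic energy between the minima at the two ends of the path at B3LYP-D3(BJ)/def2-SVP in the gas phase that comes to -51.6 kcal/mol. The blind forecast of -32.0 kcal/mol for the reaction energy in electronic energy between the minima at the two ends of the path at ωB97M-V/def2-TZVP//B3LYP-D3(BJ)/def2-SVP in the gas phase came out 14.4 kcal/mol too high.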